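Question: how does the transfer of a hydrogen and a methoxy group from `CON(C)O` to `[H]/N=N\[H]` run along its path, where does its transition state lie, and how high is the barrier?

Begin with what the drawn structures show. In `C[O:8][N:2](C)[OH:1]` the nitrogen N2 carries three groups: a methyl group, the hydroxyl oxygen O1 with its hydrogen H1, and the methoxy oxygen O8. The partner `[H]/[N:7]=[N:4]\[H]` is a pair of doubly bonded nitrogens, N4 and N7, each with one hydrogen. The products are `C[N:2]=[O:1]` and `C[O:8][NH:4][NH2:7]`. Reading the labels across the arrow, N7-H1 forms and N4-O8 forms, while H1-O1 breaks and O8-N2 breaks. N2-O1 rises to a double bond, and N4-N7 drops to a single bond. The reacting atoms H1, O1, N2, O8, N4 and N7 close a ring of six atoms at the transition state.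

What would one expect from these structures alone? The forecaster reasoned that moving a hydrogen between two electronegative atoms should be easy. It reasoned that the shift of the heavy methoxy oxygen would demand reorganisation of the atoms around it. The forecaster therefore expected N7-H1 to change before O8-N2. It pictured a path through one saddle point that would run in two stages, with the hydrogen shift as one stage and the oxygen shift as the other. The forecaster thought that the heavy-atom shift would set the barrier, and that the breaking of the weak bond would be repaid only late by the new nitroso bond. From this it expected a barrier of middling height. The transition state should in its view be central.

Now the path itself, from the reactant end to the product end. Two conventions come ahead of the numbers: the level is B3LYP-D3(BJ)/def2-SVP in the gas phase and the energies are given in electronic energy, unless something else is named; a barrier is counted from the complex of the two partners. Further, the charges are IAO charges and the bond orders are of Wiberg's kind, in the IAO basis.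

The place to look on the way up is the hydrogen H1 between O1 and N7, and the methoxy oxygen O8 between N2 and N4: 26% into the stretch of the path in which the bonds change, the electronic energy at B3LYP-D3(BJ)/def2-SVP in the gas phase stands at 28.1 kcal/mol above the complex of the two partners; N7-H1 is 1.51 Å long (bond order 0.23), N4-O8 is 2.18 Å long (0.14), H1-O1 is 1.02 Å long (0.65), O8-N2 is 1.81 Å long (0.68).

Where does the saddle point stand? In the calculation, the transition state lies at 36% of the stretch of the path in which the bonds change. Its height comes out as a barrier of 35.1 kcal/mol in electronic energy above the complex of the two partners at B3LYP-D3(BJ)/def2-SVP in the gas phase. On the same geometry, the second level gives a barrier of 47.8 kcal/mol in electronic energy above the complex of the two partners at ωB97M-V/def2-TZVP//B3LYP-D3(BJ)/def2-SVP in the gas phase. As to this height, the blind forecast of 28.0 kcal/mol for the barrier in electronic energy above the complex of the two partners at B3LYP-D3(BJ)/def2-SVP in the gas phase came out 7.1 kcal/mol too low. On the position of the saddle point: the blind forecast that the transition state would be central holds: judged by how far the bond changes have come, the transition state is central.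

Do the bonds change one by one? For the two bonds to the hydrogen, along the path H1-O1 and N7-H1 change together. The blind forecast that N7-H1 would change before O8-N2 along the path does not hold: along the path N7-H1 and O8-N2 change together. Regarding the shape of the path, the forecast that the path would run in two stages does not hold: the path has a single stage.

What remains to look at is the product end, where O8 stands near N4 and away from N2, and the former H1 sits on N7: 99% into the stretch of the path in which the bonds change, the electronic energy at B3LYP-D3(BJ)/def2-SVP in the gas phase stands at 10.7 kcal/mol above the complex of the two partners; N7-H1 is 1.02 Å long (bond order 0.87), N4-O8 is 1.55 Å long (0.84), H1-O1 is 1.95 Å long (0.04), O8-N2 is 2.36 Å long (0.06).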